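Start with the drawing, `C/[N:9]=[CH:5]/[CH:1]=[C:8](/C)[CH3:7]>>C[NH:9]/[CH:5]=[CH:1]\[C:8](C)=[CH2:7]`: N9 carries a methyl group and is double-bonded to C5, C5 is joined to C1, and C1 is double-bonded to C8. C8 bears two methyl groups, and one of them, the carbon C7, holds H7. As drawn, from left to right, this step is a [1,5] sigmatropic shift of hydrogen from a methyl group, cis to the imine carbon and facing the lone pair of nitrogen, to the nitrogen of a 1-azadiene, giving a dienamine. Reading across the arrow, H7 ends up on N9, so H7-N9 forms and H7-C7 breaks. C7-C8 rises to a double bond and C1-C5 rises to a double bond, while C8-C1 drops to a single bond and C5-N9 drops to a single bond.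

How hard should that be? The forecaster reasoned that shifts of this kind along an all-carbon chain would be costly. It argued that the lone pair and greater electronegativity of nitrogen would make it a somewhat better hydrogen acceptor than carbon. It thought that the methyl group on C8 should ease the developing delocalised character. The forecaster concluded that the barrier should stay high, slightly below the all-carbon case.

The balance of the step was judged separately. The forecaster reasoned that turning an imine into an enamine would cost a little energy. It expected the swap of a trisubstituted alkene for a terminal methylene to cost a little more. Conjugation of the nitrogen lone pair with the diene should offset part of that, and the step as a whole should be mildly endothermic.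

Now for the numbers: energies are given in electronic energy at ωB97M-V/def2-TZVP//B3LYP-D3(BJ)/def2-SVP in the gas phase and a barrier is counted from the reactant at its lowest located minimum, unless something else is named. The climb for this hydrogen move is a barrier that comes to 29.2 kcal/mol in electronic energy above the reactant at its lowest located minimum at ωB97M-V/def2-TZVP//B3LYP-D3(BJ)/def2-SVP in the gas phase. The blind forecast of 34.0 kcal/mol for the barrier in electronic energy above the reactant at its lowest located minimum at ωB97M-V/def2-TZVP//B3LYP-D3(BJ)/def2-SVP in the gas phase was 4.8 kcal/mol too high.

That figure is the bare electronic energy. Zero-point energy is the vibrational energy that a molecule keeps even at absolute zero. Adding it brings a barrier that comes to 26.4 kcal/mol in electronic energy with zero-point energy above the reactant at its lowest located minimum at ωB97M-V/def2-TZVP//B3LYP-D3(BJ)/def2-SVP in the gas phase. Going from electronic energy to electronic energy with zero-point energy at B3LYP-D3(BJ)/def2-SVP in the gas phase lowers the barrier, counted from the reactant at its lowest located minimum, by 2.8 kcal/mol.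

Enthalpy is the next kind of energy, with a barrier that comes to 25.9 kcal/mol in enthalpy above the reactant at its lowest located minimum at ωB97M-V/def2-TZVP//B3LYP-D3(BJ)/def2-SVP in the gas phase. Going from electronic energy to enthalpy at B3LYP-D3(BJ)/def2-SVP in the gas phase lowers the barrier, counted from the reactant at its lowest located minimum, by 3.3 kcal/mol.

Free energy comes next, and here the calculation has a barrier that comes to 27.0 kcal/mol in free energy (harmonic, 1 atm) above the reactant at its lowest located minimum at ωB97M-V/def2-TZVP//B3LYP-D3(BJ)/def2-SVP in the gas phase. Going from electronic energy to free energy (harmonic, 1 atm) at B3LYP-D3(BJ)/def2-SVP in the gas phase lowers the barrier, counted from the reactant at its lowest located minimum, by 2.2 kcal/mol. The treatment of the low modes gives a barrier that comes to 27.0 kcal/mol in free energy (low modes after Grimme, 1 atm) above the reactant at its lowest located minimum at ωB97M-V/def2-TZVP//B3LYP-D3(BJ)/def2-SVP in the gas phase. The standard state gives a barrier that comes to 27.0 kcal/mol in free energy (harmonic, 1 M) above the reactant at its lowest located minimum at ωB97M-V/def2-TZVP//B3LYP-D3(BJ)/def2-SVP in the gas phase. With both changes in place there is a barrier that comes to 27.0 kcal/mol in free energy (low modes after Grimme, 1 M) above the reactant at its lowest located minimum at ωB97M-V/def2-TZVP//B3LYP-D3(BJ)/def2-SVP in the gas phase.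

The method is the next thing to vary. Level after level on the same structures (the saddle point and the minima on both sides, from B3LYP-D3(BJ)/def2-SVP), the barrier in electronic energy above the reactant at its lowest located minimum in the gas phase reads 26.0 kcal/mol at B3LYP-D3(BJ)/def2-SVP, 30.4 kcal/mol at B3LYP/6-31G(d), 29.8 kcal/mol at B3LYP-D3(BJ)/6-31G(d), 30.9 kcal/mol at M06-2X/6-31G(d) and 29.2 kcal/mol at ωB97M-V/def2-TZVP. Step by step, from B3LYP-D3(BJ)/def2-SVP to B3LYP/6-31G(d)//B3LYP-D3(BJ)/def2-SVP the barrier, counted from the reactant at its lowest located minimum, rises by 4.4 kcal/mol; both barriers are in electronic energy in the gas phase. In the same way, from B3LYP-D3(BJ)/def2-SVP to B3LYP-D3(BJ)/6-31G(d)//B3LYP-D3(BJ)/def2-SVP the barrier, counted from the reactant at its lowest located minimum, rises by 3.8 kcal/mol; both barriers are in electronic energy in the gas phase. And likewise, from B3LYP-D3(BJ)/def2-SVP to M06-2X/6-31G(d)//B3LYP-D3(BJ)/def2-SVP the barrier, counted from the reactant at its lowest located minimum, rises by 4.9 kcal/mol; both barriers are in electronic energy in the gas phase.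

That leaves where the step leads. The path ends with a 3.6 kcal/mol reaction energy in electronic energy between the minima at the two ends of the path at ωB97M-V/def2-TZVP//B3LYP-D3(BJ)/def2-SVP in the gas phase. The two species have a 3.4 kcal/mol reaction energy in electronic energy between the reactant and the product, each at its lowest located minimum at ωB97M-V/def2-TZVP//B3LYP-D3(BJ)/def2-SVP in the gas phase. The geometry's own method has a 3.3 kcal/mol reaction energy in electronic energy between the minima at the two ends of the path at B3LYP-D3(BJ)/def2-SVP in the gas phase. The blind forecast of 4.0 kcal/mol for the reaction energy in electronic energy between the reactant and the product, each at its lowest located minimum at ωB97M-V/def2-TZVP//B3LYP-D3(BJ)/def2-SVP in the gas phase was 0.6 kcal/mol too high, which counts as a hit.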